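I start with what the forecaster could see. It saw the structures, the bonds that change, the level and the medium. It saw no number of the calculation. I look at the same drawing: `CN(C)[C:9](=[CH:8]/[CH:3]=[CH2:10])/[CH:2]=[CH:11]\[CH3:6]>>CN(C)[C:9](/[CH:8]=[CH:3]\[CH3:10])=[CH:2]/[CH:11]=[CH2:6]`.

I read it atom by atom. C6 is a methyl carbon, and it carries H6. C6 is bonded to C11. C10 is a methylene end at the far side of the chain. The chain runs C6, C11, C2, C9, C8, C3, C10, seven carbons in a row. The dimethylamino group stands on C9, the central carbon of that row. H6-C6 breaks. H6-C10 forms. Along the chain, C6-C11 rises to a double bond and C11-C2 drops to a single bond. C2-C9 rises to a double bond and C9-C8 drops to a single bond. C8-C3 rises to a double bond and C3-C10 drops to a single bond.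

As drawn, from left to right, this step is a [1,7]-sigmatropic hydrogen shift.

Now the forecaster's reasoning. The forecaster reasoned that the product would be the reactant, relabeled. It concluded that the transition state should be symmetric and exactly central. It expected H6-C10 and H6-C6 to have the same length. It expected both to be stretched beyond a normal carbon-hydrogen bond. The forecaster reasoned that a long chain could wrap round to meet the hydrogen with ease. It thought the dimethylamino group should stabilize the delocalized transition state somewhat. From these two thoughts it guessed a figure for the barrier.

I commit to one question at a time, and geometry comes first. The breaking bond begins as H6-C6 at 1.11 Å at the reactant end of the path. The optimised saddle point has H6-C6 at 1.39 Å at the transition state. The forecast of 1.47 Å for H6-C6 is 0.08 Å longer than the calculated value and counts as a hit.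

I turn to the other partner of the hydrogen. The forming bond ends as H6-C10 at 1.11 Å at the product end of the path. At the saddle point the calculation has H6-C10 at 1.39 Å at the transition state. The forecast of 1.47 Å for H6-C10 is 0.08 Å longer than the calculated value and counts as a hit. H6-C10 at the transition state, 1.39 Å, and H6-C6, 1.39 Å, are about the same.

Next I ask how far each bond has come. The charges are IAO charges and the bond orders are of Wiberg's kind, in the IAO basis, at B3LYP-D3(BJ)/def2-SVP. The hydrogen is bound through a bond order of 0.45 for H6-C6 at the transition state and a bond order of 0.45 for H6-C10. One set of three chain bonds carries a bond order of 1.36 for C6-C11, a bond order of 1.30 for C2-C9 and a bond order of 1.48 for C8-C3. The alternate set of three carries a bond order of 1.48 for C11-C2, a bond order of 1.30 for C9-C8 and a bond order of 1.36 for C3-C10.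

Now the progress of the hydrogen's two bonds. H6-C6 has covered 52% of the way to its product bond order, and H6-C10 has covered 48% of the way to its product bond order. The two forming and breaking bonds have made 50% of their change in bond order on average. The calculation assigns a synchronicity of 0.96 at the transition state. At the transition state, H6-C6 and H6-C10 are about equally far along. The blind forecast that the transition state would be central holds: the saddle point is central. The path runs in one stage.

I check the charges atom by atom. The migrating atom goes from H6 with a charge of 0.15 e at the reactant end of the path to H6 with a charge of 0.16 e at the transition state. The carbon it leaves goes from C6 with a charge of -0.39 e at the reactant end of the path to C6 with a charge of -0.36 e at the transition state. The carbon it reaches goes from C10 with a charge of -0.32 e at the reactant end of the path to C10 with a charge of -0.36 e at the transition state.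

The remaining question is the height of the climb. Unless something else is named, an energy here is an enthalpy at ωB97M-V/def2-TZVP on geometries from B3LYP-D3(BJ)/def2-SVP in the gas phase, and a barrier is counted from the reactant at its lowest located minimum. Across the whole step the calculation has a reaction energy in enthalpy between the separate, relaxed molecules of the two sides at ωB97M-V/def2-TZVP//B3LYP-D3(BJ)/def2-SVP in the gas phase that comes to 0.0 kcal/mol. Then the barrier itself. Keeping the structures of the saddle point and of the minima on both sides as B3LYP-D3(BJ)/def2-SVP gave them, the barrier in enthalpy above the reactant at its lowest located minimum in the gas phase is 18.8 kcal/mol at B3LYP-D3(BJ)/def2-SVP, 21.4 kcal/mol at B3LYP/6-31G(d), 23.8 kcal/mol at M06-2X/6-31G(d), 24.1 kcal/mol at ωB97X-D/6-311+G(d,p) and 26.7 kcal/mol at ωB97M-V/def2-TZVP. The blind forecast of 20.0 kcal/mol for the barrier in enthalpy above the reactant at its lowest located minimum at ωB97M-V/def2-TZVP//B3LYP-D3(BJ)/def2-SVP in the gas phase lies 6.7 kcal/mol under the calculated value.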